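On the left of `O=C/[CH:4]=[CH:9]/Cl.FC(F)(F)[C:2](=[O:10])[O:7][OH:1]>>O=C[C@H:4]1[C@H:9](Cl)[O:1]1.FC(F)(F)[C:2]([OH:10])=[O:7]`, the double bond C4-C9 carries a formyl group on C4 and a chlorine atom on C9, and each of these two carbons bears one hydrogen. The aldehyde carbon is joined to C4 by a single bond.

The step drawn here, read from left to right, is an epoxidation of an alkene by a peracid (the Prilezhaev reaction).

What does the peracid bring to the alkene? Its trifluoromethyl group sits on C2, which also carries the carbonyl oxygen O10 and the single-bonded oxygen O7. O7 is bonded to O1, and O1 bears H1. The two peroxide oxygens are thus O7, on the side of C2, and O1, at the end of the chain. O1 is the atom that passes to the alkene.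

Which bonds change at the alkene? C4-O1 forms and C9-O1 forms, so one oxygen bridges the two carbons. C4-C9 drops to a single bond.

And within the peracid? O1-O7 breaks, and O1-H1 breaks. H1 passes from O1 to O10, where H1-O10 forms. C2-O10 drops to a single bond, and C2-O7 rises to a double bond. C2 keeps the trifluoromethyl group and stays bonded to both of its oxygens. All of these changes belong to the same step.

What is new in the products? A three-membered ring of C4, C9 and O1 has closed, with the formyl group on C4 and the chlorine on C9. The peracid has become trifluoroacetic acid.

On geometries from B3LYP-D3(BJ)/def2-SVP throughout: electronic energies in the gas phase, with barriers from the separated molecules. 31.1 kcal/mol at M06-2X/def2-TZVP, 27.3 kcal/mol at ωB97M-V/def2-TZVP: this step's barrier moves by -3.8 kcal/mol between the two. Eight of ten of the 149 steps of its class computed alike show a move between -4.4 kcal/mol and -3.1 kcal/mol, with a median of -3.9 kcal/mol: this step lies inside that span. The barrier at M06-2X/def2-TZVP with the class's median added came within 0.8 kcal/mol of the barrier at ωB97M-V/def2-TZVP in eight of ten or more of these steps: allow for as much on a next step of the class. This step's own sum, 27.2 kcal/mol, misses its barrier at ωB97M-V/def2-TZVP by 0.1 kcal/mol: within the allowance.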